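Take the bonds that have to be made and broken in `CC(C)=[C:1]=[O:6].O=[C:4]=[CH:5]C(F)(F)F>>CC(C)=[C:1]1[O:6][C:4](=O)[C@H:5]1C(F)(F)F`. On the left stand two ketenes, `CC(C)=C=O` and `O=C=CC(F)(F)F`, and on the right stands one molecule, `CC(C)=C1OC(=O)[C@H]1C(F)(F)F`. The step drawn here, read from left to right, is a [2+2] cycloaddition of two ketenes to a 4-alkylidene beta-lactone (the diketene type).

Which bonds are new? Two bonds form. C5-C1 joins the end carbon of the ketene with the trifluoromethyl group to the central carbon of the ketene with the two methyl groups. C4-O6 joins the central carbon of the ketene with the trifluoromethyl group to the oxygen of the ketene with the two methyl groups.

And what breaks? You can search the drawing for a bond that is lost outright, and you will find none. Two bonds go down in order instead. C1-O6 is a double bond on the left and drops to a single bond. C5-C4 is a double bond on the left and drops to a single bond too. So one ketene reacts through its carbon-oxygen double bond and the other through its carbon-carbon double bond.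

What stays as it was? The carbon-carbon double bond at C1 stays double, running to the carbon that carries the two methyl groups. The carbon-oxygen double bond at C4 also stays double, and its oxygen carries no label.

Now count the ring in the drawn product. It is a four-membered ring of three carbons and one oxygen, and both of those double bonds stand outside it. Walk round it and you pass C1, O6, C4 and C5, then return to C1.

What does each reacting atom bear? C1 carries no hydrogen, and the two methyl groups stand one atom away from it, on its alkene neighbour. C5 bears one hydrogen and the trifluoromethyl group, whose three fluorines stand one atom away from C5. C4 carries no hydrogen and no carbon group of its own, only its oxygen and C5. O6 is bonded to C1 alone on the left, and on the right it links C1 and C4. In the product, C5 has four different neighbours, and it is drawn with one defined configuration.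

How far a bond has come means the share that it has made of its change in Wiberg bond order between the path's two ends; energies are electronic, at B3LYP-D3(BJ)/def2-SVP, in the gas phase, counted from the complex of the two partners. The barrier comes to 29.2 kcal/mol, the reaction energy to -27.7 kcal/mol. The saddle point in numbers: C5-C1 1.59 Å (bond order 0.78) and C4-O6 2.48 Å (bond order 0.16). The 251 steps of its class, computed alike, have a median of 33% for how far the two forming bonds have come at the saddle point, and eight of ten lie between 26% and 44%; here it is 47% on the mean: this step lies over the upper end of that span. Cut in two at their median reaction energy, -30.8 kcal/mol, these steps part so: the more downhill half has its saddle points at a median of 28%, the other half at 39%: in this class the bonds have come less far at the saddle points of the more downhill steps; this step is of the less downhill half. Beside two other classes computed alike, from the most downhill on, each with its median reaction energy and the median of how far the bonds have come at its saddle points: a 1,3-dipolar cycloaddition of a nitrile oxide to an alkyne, 118 steps: -76.2 kcal/mol, 18%; this step's class, 251 steps: -30.8 kcal/mol, 33%; a loss of dinitrogen from a 2,5-disubstituted tetrazole to a nitrile imine, 74 steps: +20.4 kcal/mol, 68%. Of every 100 steps of this step's class 97 have the bond in C5-C1's place further along at the saddle point, 0 the one in C4-O6's place, and in 3 the two are level or no call can be made; in this step C5-C1 is the further along. Eight of ten or more of the steps of this step's class keep within 11 points of its median; allow for as much on a next step of the class; less far the more downhill that next step is.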